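Start with the groups that sit on or next to the reacting atoms in the reaction as drawn, `C[C:10](=[O:7])[CH:9]=[C:4]=[O:8].C[C:5](CC(F)(F)F)=[O:1]>>C[C:10]1=[CH:9][C:4](=[O:8])[O:1][C@:5](C)(CC(F)(F)F)[O:7]1`. What do you see on the left? You see a ketene and a ketone. In the ketene, C10 carries a methyl group and a double bond to O7, and a single bond joins it to C9. C9 bears one hydrogen and a double bond to C4, and C4 is the ketene carbon, with its double bond to O8. In the ketone, C5 has a double bond to O1. It carries a methyl group on one side and, on the other, a methylene group that bears a trifluoromethyl group.

The step drawn here, read from left to right, is a [4+2] cycloaddition of an alpha-oxoketene with a carbonyl compound to a 1,3-dioxin-4-one.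

Which bonds are new? You can read that off the two sides: O7-C5 forms and C4-O1 forms, and you will find no bond that breaks. What becomes of the double bonds? C5-O1 drops to a single bond, and O7-C10 drops to a single bond. C9-C4 drops to a single bond, while C10-C9 rises to a double bond.

And what is new in the product? You now have a six-membered ring of C10, C9, C4, O1, C5 and O7. C5 bears both ring oxygens, its methyl group and the methylene group with its trifluoromethyl group, and it is drawn as a stereocentre. C4 bears O1 and its doubly bonded O8, and C10 bears O7 and its methyl group.

Barriers from the complex of the two partners, in electronic energy, in the gas phase, on geometries optimised at B3LYP-D3(BJ)/def2-SVP. From the separated molecules this step's barrier at M06-2X/def2-TZVP reads 5.0 kcal/mol; they first bind to a complex 5.9 kcal/mol below them, and from that complex the barriers here are counted. The barrier of this step: 10.9 kcal/mol at M06-2X/def2-TZVP; 9.7 kcal/mol at ωB97M-V/def2-TZVP; the move, -1.2 kcal/mol. Among the 248 steps of its class computed alike the median move is -1.1 kcal/mol; between -1.5 kcal/mol and -0.7 kcal/mol lie eight of ten: this step lies inside that span. The barrier at M06-2X/def2-TZVP with the class's median added came within 0.4 kcal/mol of the barrier at ωB97M-V/def2-TZVP in eight of ten or more of these steps: allow for as much on a next step of the class. For this step too the sum came within the allowance: 9.8 kcal/mol, 0.1 kcal/mol from its barrier at ωB97M-V/def2-TZVP; with nothing added the two barriers lie 1.2 kcal/mol apart; this step is itself among the 248 steps counted.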